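Notes to self on the boat path of this rearrangement. What the forecaster could see: the drawn structures, the list of bonds that change, the boat label, the method and the medium. What it could not see: any length, any energy, any bond order from the calculation.

Start with the structures. The reactant is `c1cc([C@@H:9]([O:6][CH:2]=[CH2:7])[CH:3]=[CH2:1])co1` and the product is `c1cc(/[CH:9]=[CH:3]/[CH2:1][CH2:7][CH:2]=[O:6])co1`. C9 carries a furan ring, the ether oxygen O6 and the vinyl group made of C3 and C1. O6 is bonded to C2, and C2 is double-bonded to C7. Reading reactant against product: C7-C1 forms, O6-C9 breaks. C2-O6 rises to a double bond and C9-C3 rises to a double bond. C7-C2 drops to a single bond and C3-C1 drops to a single bond. The six reacting atoms make a ring at the saddle point, and the shape is a boat.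

Now the forecast. The forecaster reasoned that the furan ring on C9 should stabilise positive character building up there as the bond to oxygen lengthens. It therefore expected the breaking of the carbon-oxygen bond to run somewhat ahead of the making of the carbon-carbon bond, and it expected the new bond to be still long at the saddle point. The forecaster judged that both bonds would be clearly partly changed, so that the transition state should count as central. For the barrier, the forecaster reasoned from the parent ether going through a chair. It expected the ring substituent to take something off that value, and it expected the boat arrangement to give it back through eclipsing and poorer overlap of the termini. The two effects should roughly cancel, in the forecaster's view.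

On to the calculation, geometry before energy. The breaking bond starts with O6-C9 measuring 1.43 Å at the reactant end of the path. The optimised saddle point has O6-C9 measuring 2.03 Å at the transition state. The forecast of 2.00 Å for O6-C9 is 0.03 Å shorter than the calculated value and counts as a hit. The other bond is the forming one, and the same structure shows C7-C1 measuring 2.61 Å. For this distance, the forecast of 2.30 Å for C7-C1 is 0.31 Å shorter than the calculated value. For reference, the finished bond appears with C7-C1 measuring 1.53 Å at the product end of the path.

How far along is each bond? A convention to fix: the bond orders are of Wiberg's kind, in the IAO basis and the charges are IAO charges, at B3LYP-D3(BJ)/def2-SVP. By that count O6-C9 has covered 63% of the way to its product bond order at the transition state, and C7-C1 has covered 20% of the way to its product bond order. On average the two forming and breaking bonds stand at 42% of their change in bond order. Regarding where the saddle point lies on the path: the blind forecast that the transition state would be central holds: the transition state is central.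

Finally the energy. Convention for these notes: unless something else is named, an energy here is a free energy (low modes after Grimme, 1 M) at PBE0-D3(BJ)/def2-TZVP on geometries from B3LYP-D3(BJ)/def2-SVP in the gas phase, and a barrier is counted from the minimum at the reactant end of the path. The overall change from reactant to product comes out as a reaction energy of -23.5 kcal/mol in free energy (low modes after Grimme, 1 M) between the minima at the two ends of the path at PBE0-D3(BJ)/def2-TZVP//B3LYP-D3(BJ)/def2-SVP in the gas phase. The climb to the boat saddle point is a barrier of 26.0 kcal/mol in free energy (low modes after Grimme, 1 M) above the minimum at the reactant end of the path at PBE0-D3(BJ)/def2-TZVP//B3LYP-D3(BJ)/def2-SVP in the gas phase. Set against that number, the blind forecast of 30.5 kcal/mol for the barrier in free energy (low modes after Grimme, 1 M) above the minimum at the reactant end of the path at PBE0-D3(BJ)/def2-TZVP//B3LYP-D3(BJ)/def2-SVP in the gas phase lies 4.5 kcal/mol over the calculated value.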